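`CO[c:6]1o[cH:2][cH:3][cH:1]1.N#C/[CH:5]=[CH:9]/C#N>>CO[C@:6]12O[C@H:2]([CH:3]=[CH:1]1)[C@@H:9](C#N)[C@@H:5]2C#N`

`CC[c:6]1o[cH:2][cH:3][cH:1]1.N#C/[CH:5]=[CH:9]/C#N>>CC[C@:6]12O[C@H:2]([CH:3]=[CH:1]1)[C@@H:9](C#N)[C@@H:5]2C#N`

Read from left to right, both reactions drawn here are of one class: each is a Diels-Alder reaction.

The single change between the two structures is the group on C6 of the furan: the methoxy member carries a methoxy group there, bound through its oxygen, and the ethyl member an ethyl group, bound through its methylene carbon. The furan is a five-membered ring of one oxygen and the carbons C6, C1, C3 and C2, and it acts as the diene. Its partner in both members is fumaronitrile, the dienophile, with a cyano group on each of C5 and C9. In both reactions, C6-C5 forms and C2-C9 forms. No bond breaks. Within the furan ring, C6-C1 drops to a single bond and C3-C2 drops to a single bond, while C1-C3 rises to a double bond; in the dienophile, C5-C9 drops to a single bond. The changed group therefore sits on an atom that gains a bond. Each product is bicyclic: a six-membered carbon ring of C6, C1, C3, C2, C9 and C5, bridged between C6 and C2 by the furan oxygen. The cyano groups stay on C5 and C9, and the methoxy or ethyl group stays on the bridgehead C6.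

The two barriers have one kind of zero: the separated molecules; no structure is optimised anew for either level: the geometries are those of B3LYP-D3(BJ)/def2-SVP; no lower barrier is named where the two lie within 1.0 kcal/mol; the kind of energy and the medium stay the same throughout: electronic energy, in the gas phase.

For the methoxy member the barrier at B3LYP-D3(BJ)/def2-SVP is 9.6 kcal/mol, for the ethyl member it is 11.3 kcal/mol, a gap of 1.7 kcal/mol with the methoxy member as the lower.

At B3LYP-D3(BJ)/def2-TZVP the calculation gives 12.8 kcal/mol for the methoxy member and 14.5 kcal/mol for the ethyl member; between the two lies a gap of 1.7 kcal/mol, the methoxy member being the lower.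

Going from B3LYP-D3(BJ)/def2-SVP to B3LYP-D3(BJ)/def2-TZVP, the barrier of the methoxy member moves by +3.2 kcal/mol, that of the ethyl member by +3.2 kcal/mol; the gap, the ethyl member's barrier less the methoxy member's, stays at +1.7 kcal/mol: no move, to the tenth.

Over 3,505 counted pairs, made of 3,749 reactions of this class, a gap moves by 0.3 kcal/mol in the median where a barrier moves by 4.1 kcal/mol (sizes alone), and by 0.7 kcal/mol or less in eight pairs of ten; of the 2,051 pairs whose gap is called at B3LYP-D3(BJ)/def2-SVP, the order is kept at B3LYP-D3(BJ)/def2-TZVP by 1,809, turned round by 2 and too close to call for 240; this pair is among those counted.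

Turning to a further pair of the class, the gap at B3LYP-D3(BJ)/def2-TZVP is estimated as the gap at B3LYP-D3(BJ)/def2-SVP, plus or minus 0.7 kcal/mol in eight cases of ten; the barriers themselves move at least twice as far: 4.1 kcal/mol in the median against 0.3 kcal/mol; how true either level is lies outside these numbers.

With 0.0 kcal/mol, the move of this pair's gap lies within the 0.7 kcal/mol that eight of ten keep; the methoxy member has the lower barrier at B3LYP-D3(BJ)/def2-SVP and at B3LYP-D3(BJ)/def2-TZVP alike: the order holds.

How often such an estimate holds was counted on some computed cases of the class; for further cases it may hold less often.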